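Which bonds does the step `[CH:1]#[N+:5][O-:4].C[C:3](c1ncco1)=[O:7]>>C[C@:3]1(c2ncco2)[O:4][N:5]=[CH:1][O:7]1` make, and which does it give up?

The bonds to be made are C1-O7 and O4-C3, and two drawn bonds give up order while their atoms stay joined: O7-C3 drops to a single bond, and C1-N5 drops from a triple to a double bond. As drawn, from left to right, this step is a 1,3-dipolar cycloaddition of a nitrile oxide to a carbonyl group.

The left side holds two molecules. The nitrile oxide `[CH:1]#[N+:5][O-:4]` is an open chain of three heavy atoms: C1 carries one hydrogen, N5 a formal positive charge and O4 a formal negative charge. The ketone `C[C:3](=[O:7])c1ncco1` has O7 as its carbonyl oxygen, and its carbonyl carbon C3 carries a methyl group and an oxazole ring, attached through the ring carbon that lies between the ring oxygen and the ring nitrogen. The right side holds one molecule, `C[C@@:3]1(c2ncco2)[O:7][CH:1]=[N:5][O:4]1`, which carries no formal charge. Its new ring has five atoms, in the order C3, O4, N5, C1, O7, and so contains two oxygens and one nitrogen. C3 is now bonded to four different groups, namely methyl, oxazole, O4 and O7, and is drawn with one defined configuration.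

The comparison is of electronic energies in the gas phase; a reaction energy is the difference between the separate, relaxed molecules of the two sides; both levels are run on one set of geometries, from B3LYP-D3(BJ)/def2-SVP. At B3LYP/def2-SVP this step's reaction energy is -23.7 kcal/mol; at B3LYP-D3(BJ)/def2-SVP it is -28.0 kcal/mol: the reaction energy shifts by -4.3 kcal/mol. Over 73 counted steps of this class, the shift has a median of -5.1 kcal/mol, eight of ten from -5.7 kcal/mol to -4.2 kcal/mol; this step is among those counted and lies inside that span. For a further step of this class, take 5.1 kcal/mol off its reaction energy at B3LYP/def2-SVP to estimate the one at B3LYP-D3(BJ)/def2-SVP, allowing 0.9 kcal/mol (how far the span above reaches from its median); what the margin covers is the shift's spread among the counted steps, not the error of either level. For this step the rule yields -23.7 kcal/mol less 5.1 kcal/mol, that is -28.8 kcal/mol; at B3LYP-D3(BJ)/def2-SVP the calculation gives -28.0 kcal/mol, a gap of 0.8 kcal/mol, inside the margin. On the same geometries the more reliable ωB97M-V/def2-TZVP gives this step a reaction energy of -35.8 kcal/mol.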